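The ketone `C=C[C:3](=[O:1])[CH:6]=[CH2:9]` carries two vinyl groups on its carbonyl carbon C3. One of them, C6 and C9, belongs to the reacting atoms along with C3 and the carbonyl oxygen O1; the other vinyl group stays on C3 as a substituent. The partner `[CH:5]1=[CH:4]OCC1` is a ring of five atoms whose double bond joins C4 and C5. In the labelled drawing `C1C[CH:5]=[CH:4]O1` the ring oxygen is bonded to C4, and C5 is bonded to a ring methylene group. Two bonds form: C9-C4 closes between the vinyl end and the carbon next to the ring oxygen, and O1-C5 closes between the carbonyl oxygen and the other alkene carbon. Within the ketone, C9-C6 drops to a single bond, C6-C3 rises to a double bond and C3-O1 drops to a single bond. In the partner, C4-C5 drops to a single bond. The product `C=C[C:3]1=[CH:6][CH2:9][C@H:4]2OCC[C@H:5]2[O:1]1` has a new ring of six atoms sharing the C4-C5 edge with the oxygen ring of five atoms. At the transition state the reacting atoms form a ring of six atoms, and the path treated is the exo one.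

From the structures alone, the forecaster reasoned, mistakenly, that the ring oxygen would make C4 the nucleophilic end of the alkene; in an enol ether that end is the carbon farther from the oxygen, here C5. It reasoned that C9 would be the electrophilic end of the conjugated ketone. The carbon-carbon contact C9-C4 was therefore expected to change before O1-C5. The forecaster thought that a ketone without a second withdrawing group would not be polarised enough to give an intermediate, so a single stage with one saddle point was expected. The forecaster judged that the saddle point would lie midway in geometry, and it guessed a barrier typical of a plain enone meeting a cyclic enol ether.

Two conventions come before the numbers. For the energies, barriers are counted from the complex of the two partners; unless something else is named they are given in electronic energy, in the gas phase, at B3LYP-D3(BJ)/def2-SVP. For the bonds, bond orders are Wiberg bond orders in the IAO basis and charges are IAO charges.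

The place to look on the way up is the pair of gaps between the partners: at 26% of the stretch of the path in which the bonds change the electronic energy at B3LYP-D3(BJ)/def2-SVP in the gas phase is 19.3 kcal/mol above the complex of the two partners, with C9-C4 at 2.34 Å (bond order 0.17), O1-C5 at 2.26 Å (0.14). The top of the profile is a barrier of 24.2 kcal/mol in electronic energy above the complex of the two partners at B3LYP-D3(BJ)/def2-SVP in the gas phase. On the same geometries the second method yields a barrier of 29.6 kcal/mol in electronic energy above the complex of the two partners at ωB97M-V/def2-TZVP//B3LYP-D3(BJ)/def2-SVP in the gas phase. As to the height, the blind forecast of 22.0 kcal/mol for the barrier in electronic energy above the complex of the two partners at B3LYP-D3(BJ)/def2-SVP in the gas phase was 2.2 kcal/mol too low. The blind forecast that the transition state would be central does not hold: judged by how far the bond changes have come, the transition state is early.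

Beyond the summit the same two contacts are followed to the product end, where at 97% of the stretch of the path in which the bonds change the electronic energy at B3LYP-D3(BJ)/def2-SVP in the gas phase is 12.1 kcal/mol below the complex of the two partners, with C9-C4 at 1.60 Å (bond order 0.94), O1-C5 at 1.62 Å (0.84). Regarding the form of the profile, the blind forecast that the path would run in one stage holds: the path runs in one stage. Turning to the sequence of the two new bonds: the forecast that C9-C4 would change before O1-C5 along the path has the printed bond orders leaning in its favour: they put C9-C4 ahead, though not by enough on every measure for a firm call.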